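How far along its path does the saddle point of this ylide and imine step lie, and where does that stand among steps of its kind?

Let us start at the reactant end of the path, before any bond has started to change, and read the drawing: `[CH:5]#[N+:1][CH2-:8].FC(F)(F)[N:7]=[CH2:9]>>FC(F)(F)[N:7]1[CH2:8][N:1]=[CH:5][CH2:9]1`.

The step drawn here, read from left to right, is a 1,3-dipolar cycloaddition of a nitrile ylide to an imine.

Take the ylide, `[CH:5]#[N+:1][CH2-:8]`, atom by atom. C5 carries one hydrogen and is drawn with a triple bond to N1. N1 bears the formal positive charge and is joined on its other side to C8. C8 is a methylene end, with two hydrogens and the formal negative charge. That makes a chain of three heavy atoms, and its two outer atoms are the carbons that react.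

Now the imine, `FC(F)(F)[N:7]=[CH2:9]`. N7 and C9 share a double bond. C9 is a methylene end as well, with two hydrogens. N7 carries the one substituent in the whole pair, a trifluoromethyl group, whose carbon holds three fluorines. Every other position on the reacting atoms is taken by hydrogen.

Next, match the ends. C5 of the ylide meets C9 of the imine, and C5-C9 forms. C8 of the ylide meets N7 of the imine, and C8-N7 forms. Each of these two new bonds joins one molecule to the other. Within the imine, C9-N7 drops to a single bond. Within the ylide, the triple bond drawn between carbon and nitrogen appears as a double bond in the product.

Walk round the product, `FC(F)(F)[N:7]1[CH2:8][N:1]=[CH:5][CH2:9]1`: from N7 to C8, on to N1, across to C5, on to C9 and back to N7. That is a five-membered ring of three carbons and two nitrogens. The trifluoromethyl group stays on N7, which now stands between the methylene carbons C8 and C9. C5 keeps its one hydrogen and is doubly bonded to N1. The product carries no formal charges.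

That leaves two forming bonds to watch, C5-C9 and C8-N7, and the question of how far each has come at the saddle point.

A bond's progress is the share made of its change in Wiberg bond order from end to end of the path; the energies, electronic, in the gas phase, at B3LYP-D3(BJ)/def2-SVP, count from the complex of the two partners.

This step's barrier is 1.6 kcal/mol and its reaction energy -61.6 kcal/mol.

At the saddle point C5-C9 measures 2.22 Å (bond order 0.32) and C8-N7 measures 2.69 Å (bond order 0.13).

On the mean the two forming bonds have come 18% of their way at the saddle point; the 31 steps of its class computed alike show a median of 26%, eight of ten between 25% and 27%: this step lies under the lower end of that span.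

Up to a reaction energy of -57.1 kcal/mol, their median, these steps make up the more downhill half, with saddle points at a median of 26%; the other half at 27%: within a point of each other: in this class the two halves do not part; this step is of the more downhill half.

Three classes, computed alike and ordered by their median reaction energies, each with that median and, behind it, the median of how far the bonds have come at its saddle points: this step's own class, 31 steps: -57.1 kcal/mol, 26%; 32 steps of the kind a 1,3-dipolar cycloaddition of a nitrone to a thiocarbonyl group: -15.2 kcal/mol, 34%; 93 steps of the kind an uncatalysed transfer of two hydrogens from an alcohol to a carbonyl group: +5.8 kcal/mol, 51%.

A next step of this step's class has one point to allow for around the class's median: eight of ten or more of its steps keep within that.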